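How high is the barrier to this turn? I go to the drawing first. Here is the molecule: `[O:2]=[c:5]1[c:3]([c:1]([CH3:9])[nH]c2cc(OC)c(cc21)Cl)-[c:4]1[c:7]([CH3:6])ccc[cH:10]1`. I see a fused pair of rings, a quinolone core. One ring holds a nitrogen bearing hydrogen. The other ring carries a methoxy group and a chlorine. At C3 a benzene ring hangs from the core by the single bond C3-C4. That bond is the one I watch.
The step is a rotation around the bond that joins two aromatic rings, through the flat form. I need a method for the numbers. The origin of both energies and geometries is a neural network potential, OrbMol v2. Now I look at the neighbours of the bond. C3 sits between C1 and C5. C4 sits between C7 and C10. Next to the axis, C1 bears a methyl group, C5 bears a carbonyl oxygen, C7 bears a methyl group and C10 bears a hydrogen.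
Which atoms meet when the rings pass? Going through the plane brings C1 past C10 and C5 past C7. How far do the rings travel? The angle between the two ring planes is about 70° before the turn, 5° at the saddle and about 70° after the turn. The dihedral angle C1-C3-C4-C7 is 175° in the transition structure. How tight does the first edge get? Where C1 passes C10, the nearest approach is H9···H10 at 2.03 Å. And the other edge? On the edge where C5 faces C7, the closest contact at the transition state is O2···H6 at 2.26 Å. Does the bond itself stretch? C3-C4 runs from 1.49 Å through 1.50 Å at the saddle to 1.49 Å. Does the core bend away at C3? The angle C1-C3-C4 goes from 121° before the turn to 124° in the transition state and to 121° after the turn.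
I have the shape at all three points. The potential stands in for ωB97M-V/def2-TZVPD. Now I turn to the energies. The measure is gas-phase electronic energy, from the first minimum. The path climbs over a barrier of 25.4 kcal/mol. The path was traced from a single initial conformer. Do the two ends differ? The end minus the start is 0.1 kcal/mol, too little to call one the lower. I mark the limit of this walk. Only this passage was computed, not the one that brings C1 past C7.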